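Read off `C[C:5]#[N+:9][N-:6]/[C:3](C)=[N:8]/c1cccc(Cl)c1>>C[c:5]1[n:9][n:6][c:3](C)[n:8]1-c1cccc(Cl)c1`, the one bond to be made is C5-N8, while C3-N8 drops to a single bond and C5-N9 goes from a triple bond to a double bond.

As drawn, from left to right, this step is a ring closure of an N-imidoyl nitrile imine to a 4H-1,2,4-triazole.

The reactant carries two formal charges, plus on N9 and minus on N6, and its reacting atoms run in an open chain: C5, N9, N6, C3, N8. C5 stands at one end of that chain and carries a methyl group. C3 carries the second methyl group. N8 stands at the other end and carries a phenyl ring with a chlorine atom meta to the nitrogen. The new C5-N8 bond joins the two ends of the chain. No bond breaks outright, and N6-C3 rises to a double bond. The product is a triazole with no formal charges, and its five-membered ring holds two carbons and three nitrogens. In this product N8 has three bonds to carbon: one to C5, one to C3 and one to the chlorophenyl ring.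

One set of geometries, optimised at B3LYP-D3(BJ)/def2-SVP, serves both levels; a reaction energy is the difference between the reactant and the product, each at its lowest located minimum; the energies are electronic, in the gas phase. For this step the calculation gives a reaction energy of -53.2 kcal/mol at M06-2X/def2-TZVP and of -57.4 kcal/mol at ωB97M-V/def2-TZVP; that is a shift of -4.2 kcal/mol. Over 33 counted steps of this class, the shift has its median at -3.8 kcal/mol; -4.3 kcal/mol to -3.4 kcal/mol holds eight of ten; among those counted, this step lies inside that span. With a further step of this class in hand, take 3.8 kcal/mol off the value at M06-2X/def2-TZVP, and the result estimates that step's reaction energy at ωB97M-V/def2-TZVP; 0.5 kcal/mol is the margin (how far that span reaches from its median); that margin is on the change of level alone. Worked on this step, -53.2 kcal/mol less 3.8 kcal/mol makes -57.0 kcal/mol, against -57.4 kcal/mol at ωB97M-V/def2-TZVP, a gap of 0.4 kcal/mol, inside the margin.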